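`[H]/N=[CH:5]\[C@@H:9](C)C/[C:3](C)=[N:2]\O`

C9-C3 and C5-N2 have to be made and C9-C5 has to be broken in `[H]/N=[CH:5]\[C@@H:9](C)C/[C:3](C)=[N:2]\O>>[H]/N=[CH:5]\[N:2](O)[C@@:3]1(C)C[C@@H:9]1C`. In this step, as in every member of its class, a carbon-carbon bond forms, a carbon-nitrogen bond forms, a carbon-carbon bond breaks and a carbon-nitrogen double bond becomes a single bond; the members are steps that start from one molecule, all from a public data set and recomputed here. Membership goes by the changing bonds and by which of them share an atom, not by what else the molecule bears; the largest member has 10 non-hydrogen atoms. The reactant is one open chain with a nitrogen-bearing group at each end. At one end stands an oxime: C3 carries a methyl group and a double bond to N2, and N2 carries a hydroxyl group. At the other end stands an imine: C5 carries one hydrogen and a double bond to a nitrogen that bears a hydrogen of its own. A methylene group links C3 to C9, and C9 carries a methyl group, one hydrogen and the single bond to C5. The imine carbon C5 moves from C9 to N2, C9 closes onto C3 across the methylene group, and C3-N2 drops to a single bond. At the saddle point the reacting atoms form a ring of four atoms. The product has a new ring of three carbons, made up of C3, C9 and the methylene carbon. C3 now bears a methyl group and N2 on that ring, and N2 bears C3, C5 and the hydroxyl group. Barriers from the minimum at the reactant end of the path, in electronic energy, in the gas phase, on geometries optimised at B3LYP-D3(BJ)/def2-SVP. This step's barrier is 94.1 kcal/mol at B3LYP/def2-SVP and 92.8 kcal/mol at B3LYP-D3(BJ)/def2-SVP: it moves by -1.3 kcal/mol. Among the 101 steps of its class computed alike the median move is -0.6 kcal/mol; between -1.7 kcal/mol and 0.0 kcal/mol lie eight of ten: this step lies inside that span. The class's median move, -0.6 kcal/mol, is smaller than the allowance, so it is the allowance that counts; what carries over to a next step computed alike is the barrier at B3LYP/def2-SVP plus the class's median, with an allowance of 1.1 kcal/mol, as an estimate of the barrier at B3LYP-D3(BJ)/def2-SVP: it held in eight of ten or more of these steps. Left as it stands, this step's 94.1 kcal/mol at B3LYP/def2-SVP lies 1.3 kcal/mol from its barrier at B3LYP-D3(BJ)/def2-SVP; adding the median gives 93.5 kcal/mol and leaves 0.7 kcal/mol: within the allowance. This step is itself among the 101 steps counted.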